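`C[Si](C)(C)[C:9](=[CH2:7])[CH-:5][N+:6](C)=[CH2:3]>>C[Si](C)(C)[C:9]1=[CH:5][N:6](C)[CH2:3][CH2:7]1`

`C[N+:6]([CH-:5][C:9](Cl)=[CH2:7])=[CH2:3]>>C[N:6]1[CH:5]=[C:9](Cl)[CH2:7][CH2:3]1`

Taken from left to right as drawn, each of the two reactions is a 1,5-electrocyclisation of a C-vinyl azomethine ylide.

One change between the two: the group on C9 is a trimethylsilyl group in the trimethylsilyl member and a chlorine atom in the chloro member. The rest of the account goes for both members. The left-hand side is an open chain: the methylene end C7 is double-bonded to C9, C9 is bonded to C5, C5 to N6, and N6 carries a methyl group and is double-bonded to the methylene end C3. As drawn, C5 bears a negative formal charge and N6 a positive one. The right-hand side is a neutral five-membered ring with one nitrogen in it. The new bond is C3-C7, and it closes the ring. N6-C3 drops to a single bond, C9-C7 drops to a single bond, and C5-C9 rises to a double bond. Both formal charges are gone. The changed group sits on C9 on both sides. C9 is an end of C5-C9 and of C9-C7, so the group stands on an atom whose bonds change. It is also next to C7, one end of the new bond, and further off from C3, the other end.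

Two reaction energies within 1.0 kcal/mol of each other are too close to call; otherwise the more negative one is named as the lower; the four numbers rest on the structures optimised at B3LYP-D3(BJ)/def2-SVP, on which the harmonic frequencies are computed at the same level; the four reaction energies are computed at B3LYP-D3(BJ)/def2-SVP for the gas phase; either member's reaction energy is a difference between the reactant and the product, each at its lowest located minimum: right-hand side less left-hand side; each free energy is that of ideal gases at 1 atm and 298.15 K.

The trimethylsilyl member has a reaction energy of -42.4 kcal/mol in electronic energy, the chloro member one of -36.3 kcal/mol: a difference of 6.1 kcal/mol, and the trimethylsilyl member lies lower.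

In free energy the reaction energy of the trimethylsilyl member is -39.6 kcal/mol and that of the chloro member -33.2 kcal/mol; the trimethylsilyl member's reaction energy is the lower of the two, by 6.4 kcal/mol.

On paper, the chloro member's reaction forwards and the trimethylsilyl member's backwards add up to an exchange, whose energy is the chloro member's reaction energy less the trimethylsilyl member's.

The step from electronic energy to free energy changes the reaction energy of the trimethylsilyl member by +2.8 kcal/mol and that of the chloro member by +3.1 kcal/mol; with its sign, the difference is +6.1 kcal/mol before and +6.4 kcal/mol after the change, 0.3 kcal/mol apart.

For 154 counted pairs from 112 reactions of the class, a reaction energy shifts by 2.7 kcal/mol in the median, a difference by 0.3 kcal/mol (sizes only); eight in ten differences change by 0.8 kcal/mol at most; for the 132 pairs that can be ranked in electronic energy, the ranking in free energy is the same in 125, reversed in none and too close to call in 7; the pairs counted for the class include this pair.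

If a pair is a new one of this class, carry the difference in electronic energy over unchanged; eight times out of ten the difference in free energy lies within 0.8 kcal/mol of that; in 125 of the 132 ranked pairs the lower member stays the same; a difference changes by 0.3 kcal/mol in the median, a reaction energy on its own shifts by 2.7 kcal/mol: at least twice as much; whether the harmonic treatment is right in itself, these counts do not say.

For this pair the rule is off by 0.3 kcal/mol, a miss within the 0.8 kcal/mol that covers eight pairs in ten; in electronic energy as in free energy, the lower reaction energy belongs to the trimethylsilyl member.

How often such an estimate holds was counted on some computed cases of the class; for further cases it may hold less often.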